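I start with the ring of reacting atoms in `CC[C:9](C)=[N+:7]=[N-:1].CC(C)[C:6]#[C:5]C>>CC[C@:9]1(C)[N:7]=[N:1][C:5](C)=[C:6]1C(C)C`: at the saddle point it holds five atoms, C9, N7, N1, C5 and C6. As drawn, from left to right, this step is a 1,3-dipolar cycloaddition of a diazo compound to an alkyne. C9 carries a methyl and an ethyl group and is bonded to N7, and N1 stands at the end of that chain. C6 carries the isopropyl group, C5 the methyl group. I pair the ends: C9-C6 forms, N1-C5 forms. Two new bonds, then. C9-N7 drops to a single bond. C6-C5 is triple on the left and double on the right.

That settles the structures, and I move on to the energies. How high is the barrier? How far does its number differ from level to level? And the reaction energy? The level is B3LYP-D3(BJ)/def2-SVP in the gas phase, the energies are given in electronic energy and a barrier is counted from the separated molecules, unless something else is named. The saddle point and the minima on both sides were optimised at B3LYP-D3(BJ)/def2-SVP, and I keep those geometries; every other level is a single point on them.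

I begin at home. The calculation gives an 11.4 kcal/mol barrier at B3LYP-D3(BJ)/def2-SVP in the gas phase, in electronic energy, above the separated molecules. For the whole step it has a -54.9 kcal/mol reaction energy at B3LYP-D3(BJ)/def2-SVP in the gas phase, in electronic energy, between the separate, relaxed molecules of the two sides.

Now I change one thing, the basis set. The next level is B3LYP-D3(BJ)/6-31G(d). What does it give? Its single points yield a 9.9 kcal/mol barrier at B3LYP-D3(BJ)/6-31G(d)//B3LYP-D3(BJ)/def2-SVP in the gas phase, in electronic energy, above the separated molecules. The two sides of the step come out with a -58.2 kcal/mol reaction energy at B3LYP-D3(BJ)/6-31G(d)//B3LYP-D3(BJ)/def2-SVP in the gas phase, in electronic energy, between the separate, relaxed molecules of the two sides. In electronic energy in the gas phase, the change from B3LYP-D3(BJ)/def2-SVP to B3LYP-D3(BJ)/6-31G(d)//B3LYP-D3(BJ)/def2-SVP lowers the barrier, counted from the separated molecules, by 1.5 kcal/mol.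

Next I go back to the first basis set and change the functional. That brings me to ωB97X-D/def2-SVP. Here the saddle point stands at a 14.2 kcal/mol barrier at ωB97X-D/def2-SVP//B3LYP-D3(BJ)/def2-SVP in the gas phase, in electronic energy, above the separated molecules. The step as a whole has a -62.0 kcal/mol reaction energy at ωB97X-D/def2-SVP//B3LYP-D3(BJ)/def2-SVP in the gas phase, in electronic energy, between the separate, relaxed molecules of the two sides. In electronic energy in the gas phase, the change from B3LYP-D3(BJ)/def2-SVP to ωB97X-D/def2-SVP//B3LYP-D3(BJ)/def2-SVP raises the barrier, counted from the separated molecules, by 2.8 kcal/mol.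

One level remains, and it differs from home in both functional and basis set. Same geometries, new single points. They yield a 14.4 kcal/mol barrier at ωB97M-V/def2-TZVP//B3LYP-D3(BJ)/def2-SVP in the gas phase, in electronic energy, above the separated molecules. For the step I now have a -58.9 kcal/mol reaction energy at ωB97M-V/def2-TZVP//B3LYP-D3(BJ)/def2-SVP in the gas phase, in electronic energy, between the separate, relaxed molecules of the two sides. In electronic energy in the gas phase, the change from B3LYP-D3(BJ)/def2-SVP to ωB97M-V/def2-TZVP//B3LYP-D3(BJ)/def2-SVP raises the barrier, counted from the separated molecules, by 3.0 kcal/mol.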